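Start with the bonds in `C[C:7]#[N+:6][N-:8][C:5](c1ccc(C(F)(F)F)cc1)=[CH2:1]>>C[C:7]1=[N:6][N:8]=[C:5](c2ccc(C(F)(F)F)cc2)[CH2:1]1`. C7-C1 is the one new bond that has to be made, and no bond is drawn as breaking outright. C5-C1 drops to a single bond, N8-C5 rises to a double bond, and C7-N6 drops to a double bond. C7 carries a methyl group, and C5 carries the aryl ring with its trifluoromethyl group. The product holds a new five-membered ring. The step drawn here, read from left to right, is a 1,5-electrocyclisation of an N-vinyl nitrile imine.

Now, how high is the barrier of this step? And when you quote it, which kind of energy do you mean, and where does your count begin? Let us fix the ground: the level is ωB97M-V/def2-TZVP//B3LYP-D3(BJ)/def2-SVP in the gas phase and the energies are given in electronic energy, unless something else is named; a barrier is counted from the reactant at its lowest located minimum. On that footing, the step costs a 14.5 kcal/mol barrier in electronic energy above the reactant at its lowest located minimum at ωB97M-V/def2-TZVP//B3LYP-D3(BJ)/def2-SVP in the gas phase.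

What does zero-point energy do to that figure? You get a 13.7 kcal/mol barrier in electronic energy with zero-point energy above the reactant at its lowest located minimum at ωB97M-V/def2-TZVP//B3LYP-D3(BJ)/def2-SVP in the gas phase. And enthalpy? Here, going from electronic energy to enthalpy at B3LYP-D3(BJ)/def2-SVP in the gas phase lowers the barrier, counted from the reactant at its lowest located minimum, by 1.4 kcal/mol. The saddle point then stands at a 13.1 kcal/mol barrier in enthalpy above the reactant at its lowest located minimum at ωB97M-V/def2-TZVP//B3LYP-D3(BJ)/def2-SVP in the gas phase.

Next comes free energy. With every mode harmonic, you read a 15.1 kcal/mol barrier in free energy (harmonic, 1 atm) above the reactant at its lowest located minimum at ωB97M-V/def2-TZVP//B3LYP-D3(BJ)/def2-SVP in the gas phase. What about the soft vibrations? The treatment of low modes after Grimme gives each vibration an entropy between that of a harmonic oscillator and that of a free rotor, the closer to the rotor the softer the vibration, while zero-point energy and enthalpy stay harmonic. With that treatment, you arrive at a 14.6 kcal/mol barrier in free energy (low modes after Grimme, 1 atm) above the reactant at its lowest located minimum at ωB97M-V/def2-TZVP//B3LYP-D3(BJ)/def2-SVP in the gas phase.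

Now take the other standard state. The harmonic count stands at a 15.1 kcal/mol barrier in free energy (harmonic, 1 M) above the reactant at its lowest located minimum at ωB97M-V/def2-TZVP//B3LYP-D3(BJ)/def2-SVP in the gas phase. The count after Grimme stands at a 14.6 kcal/mol barrier in free energy (low modes after Grimme, 1 M) above the reactant at its lowest located minimum at ωB97M-V/def2-TZVP//B3LYP-D3(BJ)/def2-SVP in the gas phase.

From where is the barrier counted? Up to now, every figure has started from the reactant at its lowest located minimum. The minimum at the reactant end of the path is a starting point of its own, and from there the climb comes out as a 14.5 kcal/mol barrier in electronic energy above the minimum at the reactant end of the path at ωB97M-V/def2-TZVP//B3LYP-D3(BJ)/def2-SVP in the gas phase.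

Where does the step lead? The calculation finds a reaction energy in electronic energy between the minima at the two ends of the path at B3LYP-D3(BJ)/def2-SVP in the gas phase that comes to -40.8 kcal/mol. The step shows a reaction energy in electronic energy between the minima at the two ends of the path at ωB97M-V/def2-TZVP//B3LYP-D3(BJ)/def2-SVP in the gas phase that comes to -51.2 kcal/mol.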